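`COC(=O)[C:9]1=[CH:4][C@@H:3]2[C@@H](c3ncco3)C[C@H:7]1[O:6][C:8]2=O`

The structures as drawn put a methyl ester group on C9 and an oxazole ring, joined through its carbon between nitrogen and oxygen, on the carbon bonded to C3: `COC(=O)[C:9]1=[CH:4][C@@H:3]2[C@@H](c3ncco3)C[C@H:7]1[O:6][C:8]2=O>>COC(=O)[C:9]1=[CH:7]C[C@H](c2ncco2)[CH:3]=[CH:4]1.O=[C:8]=[O:6]`. As drawn, from left to right, this step is a retro-Diels-Alder loss of carbon dioxide from the bicyclic adduct of a 2-pyrone and an alkene.

The reactant is a bridged bicycle with C3 and C7 as its bridgehead carbons, each bearing one hydrogen. Three bridges link these two atoms. One runs through C4 and C9, the two carbons of the only carbon-carbon double bond; C4 bears a hydrogen and C9 bears the methyl ester group. Another runs through two saturated carbons: the one bonded to C3 bears the oxazole ring and a hydrogen, and the one bonded to C7 is a methylene group. The remaining bridge is the lactone: C7 is bonded to the ring oxygen O6, O6 to the carbonyl carbon C8, and C8 to C3. C3 thus stands between C4, C8 and the carbon bearing the oxazole ring, while C7 stands between C9, O6 and the methylene carbon. The ester group sits on C9, one bond from C7, and the oxazole ring sits one bond from C3.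

Two bonds break in this step: C3-C8 and C7-O6. The lactone bridge leaves as carbon dioxide, `O=[C:8]=[O:6]`, and O6-C8 rises to a double bond. What remains is the six-membered carbocycle, drawn as `COC(=O)[C:9]1=[CH:7]C[C@H](c2ncco2)[CH:3]=[CH:4]1`. In this ring C3-C4 rises to a double bond, C9-C7 rises to a double bond, and C4-C9 drops to a single bond. The two new ring double bonds are joined through C4-C9, so the product is a conjugated diene. C3 and C7 are its outer carbons, each still bearing one hydrogen, and C4 and C9 are its inner carbons. The methyl ester group therefore stands on an inner diene carbon. The carbon bearing the oxazole ring stays saturated and bonded to C3, and the methylene carbon stays bonded to C7.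

Energies are electronic, at B3LYP-D3(BJ)/def2-SVP in the gas phase, counted from the minimum at the reactant end of the path; how far a bond has come means the share made of its change in Wiberg bond order between the path's two ends. 32.1 kcal/mol is the barrier, -8.5 kcal/mol the reaction energy. The saddle point in numbers: C3-C8 1.84 Å (bond order 0.54) and C7-O6 2.14 Å (bond order 0.28). The 246 steps of its class, computed alike, have a median of 54% for how far the two breaking bonds have come at the saddle point, and eight of ten lie between 53% and 55%; here it is 55% on the mean: this step lies at the upper edge of that span, within a point of its end. Of these steps the half with a reaction energy of -9.5 kcal/mol or under has its saddle points at a median of 54%, the other half at 54%: within a point of each other: in this class the two halves do not part; this step is of the less downhill half. Beside two other classes computed alike, from the most downhill on, each with its median reaction energy and the median of how far the bonds have come at its saddle points: 108 steps of the kind a 1,5-electrocyclisation of an N-vinyl nitrile imine: -39.9 kcal/mol, 26%; this step's own class, 246 steps: -9.5 kcal/mol, 54%; 328 steps of the kind a loss of dinitrogen from a 2,5-disubstituted tetrazole to a nitrile imine: +20.2 kcal/mol, 68%. In 0 of every 100 steps of this step's class the bond that stands in C3-C8's place is further along at the saddle point than the one in C7-O6's, in 100 the other way round; in 0 the two are level or no call can be made; in this step C7-O6 is the further along. Within one point of the median of this step's class: there lie eight of ten or more of its steps, and so much a next step of the class has to allow for. At the more reliable ωB97M-V/def2-TZVP the median reaction energy for the 1,5-electrocyclisation of an N-vinyl nitrile imine would be about -51 kcal/mol in place of -39.9 kcal/mol.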